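Student: What happens when the thioglycolate thiolate meets this substrate, and what is the barrier?

Tutor: Begin with the step as drawn: `n1c(/[CH:8]=[CH:3]/C(=O)/C=C/c2ncoc2)coc1.COC(=O)C[S-:4]>>O=C(OC)C[S:4][C@H:8](c1cocn1)/[CH:3]=C(\C=C\c1ncoc1)[O-]`. Look first at what sits around the reacting atoms. C8 carries a ring that holds oxygen and nitrogen, and its neighbour C3 is bonded to the carbonyl carbon. That carbonyl carbon also carries a second alkene, which ends in an identical ring. On the other partner, S4 bears the negative charge and is bonded to a methylene group, which carries the ester group. Now compare the two sides. C8-S4 is the new bond, C3-C8 drops to a single bond, the bond from C3 to the carbonyl carbon rises to a double bond, and that carbon's bond to oxygen drops to a single bond. In the product, the negative charge is drawn on the oxygen of the former carbonyl group. The reaction is a conjugate addition of a thiolate to an unsaturated carbonyl compound.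

Three questions are open. Which partner gives electrons? How long is C8-S4 in the transition structure? What bond orders do C8-S4 and C3-C8 have there? Geometries and energies rest on a neural network potential, OrbMol v2. The potential was built to copy ωB97M-V with def2-TZVPD. A small network trained on similar steps at the potential's target DFT level corrected geometries and energies alike.

As for the terms used from here on, charges and Wiberg bond orders stem from GFN2-xTB. The thioglycolate thiolate has given up electron density at the transition state, and the substrate has taken up electron density at the transition state. The saddle point shows C8-S4 of length 2.43 Å at the transition state and C8-S4 with a bond order of 0.35. The same structure has C3-C8 with a bond order of 1.47. The product has C8-S4 at 1.97 Å at the end of the path.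

Now for your question about the energy. For the energies, barriers are counted from the two partners' complex, in gas-phase electronic energy. The calculation yields a 10.7 kcal/mol barrier. How do the two sides of the step compare? Here we have a reaction energy that comes to 9.2 kcal/mol between the path's two minima. The barrier counts from one conformer and arrangement of the partners, and a lower one may exist. One barrier of the step, forward or back, is near the error of the method. The saddle point lies below the separated partners.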